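`C[C:8](C)([C:3]#[CH:5])[O:1][S@@:4](=O)c1cc(F)cc(F)c1`

Make C5-S4, break C8-O1: those are the two drawn changes in `C[C:8](C)([C:3]#[CH:5])[O:1][S@@:4](=O)c1cc(F)cc(F)c1>>C[C:8](C)=[C:3]=[CH:5][S:4](=O)(c1cc(F)cc(F)c1)=[O:1]`. As drawn, from left to right, this step is a [2,3] rearrangement of a propargyl sulfinate to an allenyl sulfone.

The reactant, `[CH:5]#[C:3][C:8](C)(C)[O:1][S@@:4](=O)c1cc(F)cc(F)c1`, is the sulfinate. O1 is the bridge between S4 and C8. C8 carries two methyl groups as well as O1 and C3. C3 is triple-bonded to C5, and C5 is the alkyne terminus, with one hydrogen. S4 has three neighbours here: O1, a second oxygen double-bonded to it, and an aryl ring with two fluorines, both meta to S4. S4 is drawn as a stereocentre in this structure. The product, `C[C:8](C)=[C:3]=[CH:5][S:4](=O)(=[O:1])c1cc(F)cc(F)c1`, is an allene running C8, C3, C5. C8 now has its two methyl groups and a double bond to C3, with no oxygen on it. C5 holds one hydrogen and S4. S4 has four neighbours in the sulfone: C5, the aryl ring and two doubly bonded oxygens, one of them O1, and it has no stereo mark. In the same step, C5-C3 drops to a double bond, C3-C8 rises to a double bond and O1-S4 rises to a double bond. At the saddle point the reacting atoms form a ring of five atoms: S4, O1, C8, C3 and C5.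

No structure was relaxed in a solvent model: each such model acts on the gas-phase geometries as they are; the level is B3LYP-D3(BJ)/def2-SVP throughout, and the kind of energy is electronic; every barrier is taken from the reactant at its lowest located minimum. This step's barrier stands at 29.9 kcal/mol in the gas phase and at 29.0 kcal/mol in a conductor-like polarizable continuum model of toluene, and the shift is -0.9 kcal/mol. Looking at all 85 counted steps of this class, the median shift of the barrier is -1.0 kcal/mol; eight of ten lie between -1.6 kcal/mol and -0.7 kcal/mol; this step, itself not counted, lies within that span. As for a further step of this class, take 1.0 kcal/mol off the value in the gas phase, and the result estimates that step's barrier in the conductor-like model of toluene, the margin being 0.6 kcal/mol (so far does the span reach from its median); the margin tells how well the one medium's barrier can stand in for the other's, nothing on the continuum model's accuracy; the margin of this class is larger than half of its median shift (0.6 kcal/mol against 1.0 kcal/mol): in eight of ten counted steps the barrier shifts the same way, by -1.6 kcal/mol at one end and -0.7 kcal/mol at the other, so the class gives the direction and not the size. This step's barrier by the rule is 29.9 kcal/mol less 1.0 kcal/mol, which is 28.9 kcal/mol; computed in the conductor-like model of toluene, the barrier is 29.0 kcal/mol; the gap, 0.1 kcal/mol, lies inside the margin; without the 1.0 kcal/mol of the rule the gap is 0.9 kcal/mol.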